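To get across `C[Si](C)(C)[N:6]=[N+:1]=[N-:3].C[C:5](C)=[CH2:2]>>C[Si](C)(C)[N:6]1[N:1]=[N:3][C:5](C)(C)[CH2:2]1`, N6-C2 and N3-C5 have to be made, but what has to be broken for them, and how high is the barrier?

The step drawn here, read from left to right, is a 1,3-dipolar cycloaddition of an azide to an alkene.

Start with what gives way. Two bonds form, N6-C2 and N3-C5, and nothing has to be broken outright: every reacting atom keeps the neighbours it began with. The change in the old bonds is a change of order. N6-N1 drops to a single bond, and C2-C5 drops to a single bond. N1-N3 is drawn as a double bond on both sides of the arrow, so the drawing alone gives it no change.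

Now look at each molecule in turn. The azide `C[Si](C)(C)[N:6]=[N+:1]=[N-:3]` is a chain of three nitrogens. N6 carries a trimethylsilyl group, whose silicon bears three methyl groups. N1, in the middle, carries the formal plus charge. N3, at the end of the chain, carries the formal minus charge and has no substituent. The alkene `[CH2:2]=[C:5](C)C` is isobutene, two carbons joined by a double bond. C2 is a methylene end with two hydrogens, and C5 carries two methyl groups and has no hydrogen.

The drawing also tells you which end meets which: N6, with the silyl group, is joined to the methylene end C2, and N3 is joined to C5, the carbon with the two methyl groups.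

The formal charges of the azide are gone from the product `C[C:5]1(C)[CH2:2][N:6]([Si](C)(C)C)[N:1]=[N:3]1`. What is new in it is a ring of five atoms, three nitrogens and two carbons, in which N6 keeps its silyl group and C5 keeps its two methyl groups.

Geometries from B3LYP-D3(BJ)/def2-SVP; on them electronic energies in the gas phase, barriers from the separated molecules.

18.9 kcal/mol at B3LYP-D3(BJ)/def2-SVP, 23.0 kcal/mol at B3LYP-D3(BJ)/def2-TZVP: this step's barrier moves by +4.1 kcal/mol between the two.

That move has a median of +4.2 kcal/mol in its class (443 steps computed alike) and runs from +3.4 kcal/mol to +5.3 kcal/mol in eight of ten: this step lies inside that span.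

In eight of ten or more of these steps the class's median, added to the barrier at B3LYP-D3(BJ)/def2-SVP, gave the barrier at B3LYP-D3(BJ)/def2-TZVP to within 1.1 kcal/mol: on a next step of the class computed alike allow for that much.

Tried on this step: 23.1 kcal/mol expected, 23.0 kcal/mol found at B3LYP-D3(BJ)/def2-TZVP: off by 0.1 kcal/mol, inside the allowance.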